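In the step `O=[C:8]1[CH:1]=[C:7](C(F)(F)F)[C@H:2]1C(F)(F)F>>O=[C:8]=[CH:1]/[C:7](C(F)(F)F)=[CH:2]\C(F)(F)F`, one bond has to break, C8-C2, and none is drawn as forming. The reactant as drawn holds a four-membered ring of C8, C1, C7 and C2. C8 carries the carbonyl oxygen, C7 carries one trifluoromethyl group, and C2 carries the other trifluoromethyl group along with its hydrogen. When C8-C2 breaks, this ring is gone and an open chain remains. The other changes can be read from the product as drawn. C8-C1 rises to a double bond, so C8 ends up doubly bonded to both oxygen and C1. C7-C2 rises to a double bond. C1-C7 drops to a single bond. As drawn, from left to right, this step is an electrocyclic ring opening of a cyclobutenone to a vinylketene.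

Three questions arise from the drawing. How high does the saddle point lie above the ring? How does the open chain stand in energy against the ring? And how far do these two figures differ from one level to another? The saddle point and the minima on both sides were optimised at B3LYP-D3(BJ)/def2-SVP in gas phase, and every other level met here is a single point on those structures. Unless something else is named, barriers are counted from the reactant at its lowest located minimum and given in electronic energy, in the gas phase, at B3LYP-D3(BJ)/def2-SVP. The path that breaks C8-C2 meets a barrier that comes to 25.8 kcal/mol above the reactant at its lowest located minimum, in electronic energy at B3LYP-D3(BJ)/def2-SVP in the gas phase. The step closes with a reaction energy of -6.4 kcal/mol between the reactant and the product, each at its lowest located minimum, in electronic energy at B3LYP-D3(BJ)/def2-SVP in the gas phase.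

The single points begin with M06-2X/6-311+G(d,p). For the saddle point, the calculation now yields a barrier that comes to 27.4 kcal/mol above the reactant at its lowest located minimum, in electronic energy at M06-2X/6-311+G(d,p)//B3LYP-D3(BJ)/def2-SVP in the gas phase. The two minima are separated by a reaction energy of -6.4 kcal/mol between the reactant and the product, each at its lowest located minimum, in electronic energy at M06-2X/6-311+G(d,p)//B3LYP-D3(BJ)/def2-SVP in the gas phase. Set against B3LYP-D3(BJ)/def2-SVP, M06-2X/6-311+G(d,p)//B3LYP-D3(BJ)/def2-SVP raises the barrier, counted from the reactant at its lowest located minimum, by 1.6 kcal/mol; both barriers are in electronic energy in the gas phase.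

The next single point keeps that basis set and changes the functional. The same saddle point here carries a barrier that comes to 29.4 kcal/mol above the reactant at its lowest located minimum, in electronic energy at ωB97X-D/6-311+G(d,p)//B3LYP-D3(BJ)/def2-SVP in the gas phase. Between ring and open chain stands a reaction energy of -2.7 kcal/mol between the reactant and the product, each at its lowest located minimum, in electronic energy at ωB97X-D/6-311+G(d,p)//B3LYP-D3(BJ)/def2-SVP in the gas phase. Set against B3LYP-D3(BJ)/def2-SVP, ωB97X-D/6-311+G(d,p)//B3LYP-D3(BJ)/def2-SVP raises the barrier, counted from the reactant at its lowest located minimum, by 3.6 kcal/mol; both barriers are in electronic energy in the gas phase.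

The remaining single point keeps that functional and changes the basis set. Passage through the saddle point now meets a barrier that comes to 31.4 kcal/mol above the reactant at its lowest located minimum, in electronic energy at ωB97X-D/def2-SVP//B3LYP-D3(BJ)/def2-SVP in the gas phase. The step closes with a reaction energy of -0.6 kcal/mol between the reactant and the product, each at its lowest located minimum, in electronic energy at ωB97X-D/def2-SVP//B3LYP-D3(BJ)/def2-SVP in the gas phase. Set against B3LYP-D3(BJ)/def2-SVP, ωB97X-D/def2-SVP//B3LYP-D3(BJ)/def2-SVP raises the barrier, counted from the reactant at its lowest located minimum, by 5.6 kcal/mol; both barriers are in electronic energy in the gas phase.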